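Starting from the drawn structures, what is each molecule of this step, which bonds between named atoms are new and which are gone, and what sits at the reacting atoms?

In the carbodiimide `C[N:7]=[C:4]=[N:5]c1ccoc1`, C4 stands between N7 and N5 with a double bond to each and carries no further group; N7 bears a methyl group, and N5 bears a furan ring, bound through a ring carbon that has no bond to the ring oxygen. In the carboxylic acid `C[C:9](=[O:8])[OH:2]`, C9 bears a methyl group, a double bond to O8 and a single bond to O2, and O2 bears H2. The product is `C[NH:7]/[C:4](=[N:5]/c1ccoc1)[O:8][C:9](C)=[O:2]`.

As drawn, from left to right, this step is an addition of a carboxylic acid to a carbodiimide over a ring of six, giving the O-acylisourea.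

On the product side two bonds are new, N7-H2 and C4-O8, and O2-H2 is gone: H2 passes from O2 to N7. C9-O2 rises to a double bond, O8-C9 drops to a single bond, and N7-C4 drops to a single bond. C4 now has three neighbours, N7, N5 and O8. N7 is bonded to its methyl carbon, to the former H2 and to C4, while N5 carries the furan ring and C4. The two oxygens of the acid have exchanged their roles: O8 is now the bridge between C4 and C9, and O2 is the carbonyl oxygen on C9, which keeps its methyl group.

Reaction energies are differences between the separate, relaxed molecules of the two sides; the geometries come from B3LYP-D3(BJ)/def2-SVP and stay the same at both levels; the comparison is of electronic energies in the gas phase. The reaction energy of this step is -18.6 kcal/mol at M06-2X/def2-TZVP, -19.5 kcal/mol at ωB97M-V/def2-TZVP; the shift is -0.9 kcal/mol. In this class, with 49 steps counted, the shift has a median of -1.0 kcal/mol, eight of ten from -1.3 kcal/mol to -0.8 kcal/mol; among those counted, this step lies inside that span. For a further step of this class, the class's rule gives that step's reaction energy at ωB97M-V/def2-TZVP as the one at M06-2X/def2-TZVP less 1.0 kcal/mol, allowing 0.3 kcal/mol, as far as that span reaches from the median; the margin is on the shift between the two levels alone, not on how accurate either level is. Applied to this step, the rule turns -18.6 kcal/mol into -19.6 kcal/mol (less 1.0 kcal/mol), against -19.5 kcal/mol at ωB97M-V/def2-TZVP, 0.1 kcal/mol away, inside the margin.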